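`N[C:1](=[O:7])[N:2]1C[CH2:5]1`

Start with what you can see on the drawing. The reactant holds a three-membered ring made of one nitrogen and two methylene carbons. N2 is the ring nitrogen, and C5 is one of the methylene carbons bonded to it. N2 also carries C1, and C1 bears an amino group and a double bond to O7. Here is the step as drawn: `N[C:1](=[O:7])[N:2]1C[CH2:5]1>>N[C:1]1=[N:2]C[CH2:5][O:7]1`. Read the changes off it: O7-C5 forms and N2-C5 breaks, while C1-N2 rises to a double bond and C1-O7 drops to a single bond. The product holds a five-membered ring.

What would you predict from the structures alone? The forecaster pictured O7 as a neutral nucleophile and N2 as the leaving group. Backside attack would want O7 opposite N2, but the forecaster thought the tether through C1 would force a bent approach. The forecaster reasoned that this approach by a neutral oxygen would make for a real barrier, eased somewhat by the donating amino group. The forecaster expected N2-C5 to stretch first because the ring should be eager to open, with O7-C5 forming only once the ring was largely opened. It reasoned that the transition state would resemble the opened, charge-separated form, which would place it late. The path was expected to run in two stages, a ring opening and then a closure.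

Now to the path itself, and to two conventions. Unless something else is named, an energy here is an electronic energy at B3LYP-D3(BJ)/def2-SVP in the gas phase, and a barrier is counted from the minimum at the reactant end of the path. By bond order is meant the Wiberg bond order in the IAO basis.

Keep your eye on the atoms O7, C5 and N2: at 24% of the stretch of the path in which the bonds change the electronic energy at B3LYP-D3(BJ)/def2-SVP in the gas phase is 35.5 kcal/mol above the minimum at the reactant end of the path, with O7-C5 at 2.46 Å (bond order 0.05), N2-C5 at 1.90 Å (0.77). Where does the transition state lie? The transition state lies at 48% of the stretch of the path in which the bonds change. And how high is it? The calculation gives a barrier in electronic energy above the minimum at the reactant end of the path at ωB97M-V/def2-TZVP//B3LYP-D3(BJ)/def2-SVP in the gas phase that comes to 50.8 kcal/mol. Beside it stands a barrier in electronic energy above the minimum at the reactant end of the path at B3LYP-D3(BJ)/def2-SVP in the gas phase that comes to 48.9 kcal/mol. The blind forecast of 33.0 kcal/mol for the barrier in electronic energy above the minimum at the reactant end of the path at B3LYP-D3(BJ)/def2-SVP in the gas phase was 15.9 kcal/mol too low.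

On the position of the saddle point, the blind forecast that the transition state would be late does not hold: the two forming and breaking bonds have made 39% of their change in bond order at the transition state, on average: by that measure (under 40% early, over 60% late) it is early; where it lies on the way, in per cent of the stretch, is another measure. Do N2-C5 and O7-C5 change together or one after the other? The blind forecast that N2-C5 would change before O7-C5 along the path has the numbers leaning in its favour: they put N2-C5 ahead, though not by enough on every measure for a firm call. And the shape of the profile? The forecast that the path would run in two stages does not hold: the path has a single stage.

Then look at O7, C5 and N2 once more: at 97% of the stretch of the path in which the bonds change the electronic energy at B3LYP-D3(BJ)/def2-SVP in the gas phase is 8.0 kcal/mol above the minimum at the reactant end of the path, with O7-C5 at 1.67 Å (bond order 0.83), N2-C5 at 2.28 Å (0.04). At 97% of that stretch the path is not yet at its end: the energy there lies 15.8 kcal/mol above the minimum at the product end of the path. The step as a whole comes out with a -7.8 kcal/mol reaction energy in electronic energy between the minima at the two ends of the path at B3LYP-D3(BJ)/def2-SVP in the gas phase.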